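`COC(=O)C[C@:4]12O[C@H:8]([CH:5]=[CH:1]1)[C:2](C(F)(F)F)=[C:9]2C(F)(F)F`

We have one skeleton drawn twice, with one group swapped: the group on C4. On the board, `COC(=O)C[C@@:4]12[CH:1]=[CH:5][C@@H:8](O1)[C:2](C(F)(F)F)=[C:9]2C(F)(F)F` carries a (methoxycarbonyl)methyl group there, and `FC(F)(F)[C:2]1=[C:9](C(F)(F)F)[C@:4]2(c3ccc(Br)cc3)[CH:1]=[CH:5][C@H:8]1O2` carries a 4-bromophenyl group. Everything else is shared: the oxygen bridge, the two trifluoromethyl groups on C2 and C9, the hydrogen on C8. Let us write the step out with its labels: `COC(=O)C[C@:4]12O[C@H:8]([CH:5]=[CH:1]1)[C:2](C(F)(F)F)=[C:9]2C(F)(F)F>>COC(=O)C[c:4]1o[cH:8][cH:5][cH:1]1.FC(F)(F)[C:2]#[C:9]C(F)(F)F`. Two bonds break, C4-C9 and C8-C2. The oxygen stays on both C4 and C8, the ring that holds it becomes a furan, and C2 and C9 leave as an alkyne carrying the two trifluoromethyl groups.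

Where does the change sit relative to those bonds? It sits directly on a reacting atom: C4-C9 breaks, and the swapped group is attached to C4. C8-C2 holds no atom of the changed position; C4 and C8 are linked through the oxygen.

That leaves us with three questions. What happens to the barrier when one group replaces the other? Does the bond at C4 respond at the transition state, or the bond at C8? And what happens to the energy at the end of the step?

Let us fix our terms before any energy: barriers are counted from the reactant at its lowest located minimum; unless something else is named they are given in electronic energy, in the gas phase, at ωB97M-V/def2-TZVP//B3LYP-D3(BJ)/def2-SVP. Between the two structures on the board, from the (methoxycarbonyl)methyl member to the 4-bromophenyl member the barrier in electronic energy above the reactant at its lowest located minimum at ωB97M-V/def2-TZVP//B3LYP-D3(BJ)/def2-SVP in the gas phase goes down by 2.6 kcal/mol, from 38.2 kcal/mol to 35.6 kcal/mol.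

Now we go to the saddle points and read each one bond by bond. For the measure we use there, by bond order is meant the Wiberg bond order in the IAO basis, by charge the IAO charge, at B3LYP-D3(BJ)/def2-SVP. The swapped group stands on C4. The bond to ask about now is C4-C9. How far has it come in each member, and what charge sits on C4, C8, C2 and C9? The two members are about the same in the share of its change in bond order that C4-C9 has made, the charge on C4, the charge on C8, the charge on C2 and the charge on C9, all at the transition state.

Then we turn to the bond at the other end, C8-C2, whose atoms carry none of the change. How far has it come in each member? In the calculation, the share of its change in bond order that C8-C2 has made at the transition state of the 4-bromophenyl member, 54%, is smaller than that at the transition state of the (methoxycarbonyl)methyl member, 60%.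

Where do these saddle points stand on the path from the bicyclic reactant to the two products? The transition state is late in both members.

Then comes the end of the step, with the furan and the alkyne apart from each other. In the computed energies, the reaction energy in electronic energy between the separate, relaxed molecules of the two sides at ωB97M-V/def2-TZVP//B3LYP-D3(BJ)/def2-SVP in the gas phase for the 4-bromophenyl member, 23.6 kcal/mol, is lower than that for the (methoxycarbonyl)methyl member, 27.6 kcal/mol.

Computed once again for the same pair of structures, the barrier in electronic energy above the reactant at its lowest located minimum at B3LYP-D3(BJ)/def2-SVP in the gas phase for the 4-bromophenyl member, 28.4 kcal/mol, is lower than that for the (methoxycarbonyl)methyl member, 32.5 kcal/mol.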